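What could the forecaster see, and what was hidden from it? It had the drawn structures, the list of bonds that change, and the method that the energies would come from. It had no length, no energy and no charge from the calculation. The drawn structures show this: `CC(=O)[N-:3][N+:7](C)=[CH2:1].CO[C:6]#[CH:5]>>CO[C:6]1=[CH:5][CH2:1][N:7](C)[N:3]1C(C)=O`. To name the two molecules, partner A is `[CH2:1]=[N+:7](C)[N-:3]C(C)=O`, which bears C1, N3 and N7, and partner B is `[CH:5]#[C:6]OC`, which bears C5 and C6. In partner A the methylene carbon C1 is double-bonded to the cationic nitrogen N7, and N7 is bonded to the anionic nitrogen N3, which carries an acetyl group. In partner B the triple bond joins the terminal carbon C5 to C6, which carries the methoxy group. C1-C5 forms and N3-C6 forms, so a five-membered ring closes in the product `COC1=CCN(C)N1C(C)=O`.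

How did the reasoning go from there? The forecaster reasoned that the acetyl group draws electron density away from N3 and makes that nitrogen a poor nucleophile. It reasoned that C1 would therefore be the electrophilic end of partner A. The forecaster thought that the methoxy group pushes density onto C5, and that C6 could bear positive character next to its oxygen. The main event was expected to be an attack of C5 on C1. At the saddle point the carbon-carbon contact should thus be the shorter of the two, and the nitrogen-carbon contact was expected to be clearly longer. On the barrier, the forecaster argued that the two partners complement each other electronically, and that this should keep the climb moderate. It also reasoned that the spreading of the nitrogen lone pair into the acetyl group and the bending of the alkyne would cost energy. With both new contacts still long and a ring closure that should release much energy, the forecaster expected an early transition state.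

What has to be known before anything else? The geometry of the saddle point. The optimised structure has C1-C5 at 2.16 Å at the transition state. On that distance, the forecast of 2.18 Å for C1-C5 came out 0.02 Å too long, which counts as a hit. And the other contact? The same structure shows N3-C6 at 2.54 Å. The forecast of 2.62 Å for N3-C6 came out 0.08 Å too long, which counts as a hit.

A length alone does not tell how much of a bond exists. That takes a bond order, and a bond order needs a definition: by bond order is meant the Wiberg bond order in the IAO basis, by charge the IAO charge, at B3LYP-D3(BJ)/def2-SVP. With this definition, C1-C5 has made 32% of its change in bond order at the transition state, and N3-C6 has made 15% of its change in bond order. Averaged over both, the two forming bonds have made 24% of their change in bond order on average. Where does that place the saddle point along the path? The blind forecast that the transition state would be early holds: the transition state is early.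

How is the climb composed? A convention for the energies is needed here: the level is ωB97M-V/def2-TZVP//B3LYP-D3(BJ)/def2-SVP in the gas phase and the energies are given in electronic energy, unless something else is named; a barrier is counted from the separated molecules. Splitting the energy at the saddle point into the parts of the two molecules, the 12.7 kcal/mol of electronic energy to distort partner A, the 8.3 kcal/mol of electronic energy to distort partner B and the electronic interaction energy of -15.7 kcal/mol between them add up to the barrier of 5.3 kcal/mol in electronic energy above the separated molecules at B3LYP-D3(BJ)/def2-SVP in the gas phase. Does a surrounding medium change the height? In the model of the polar solvent, going from the gas phase to the SMD (solvation model based on density) continuum model of acetonitrile at B3LYP-D3(BJ)/def2-SVP, in electronic energy, moves the barrier, counted from the separated molecules, by 0.8 kcal/mol, which counts as about the same.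

How high, finally, is the barrier by the method that the forecaster was asked about? The calculation arrives at a barrier of 10.1 kcal/mol in electronic energy above the separated molecules at ωB97M-V/def2-TZVP//B3LYP-D3(BJ)/def2-SVP in the gas phase. Against that figure, the blind forecast of 13.5 kcal/mol for the barrier in electronic energy above the separated molecules at ωB97M-V/def2-TZVP//B3LYP-D3(BJ)/def2-SVP in the gas phase came out 3.4 kcal/mol too high.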